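`CC[N:5]=[N+:9]=[N-:4].C[C:2]1=[CH:3]C1>>CC[N:5]1[N:9]=[N:4][C@@H:3]2C[C@:2]12C` and `C=C[N:5]=[N+:9]=[N-:4].C[C:2]1=[CH:3]C1>>C=C[N:5]1[N:9]=[N:4][C@H:3]2C[C@@:2]12C`

Taken from left to right as drawn, each of the two reactions is a 1,3-dipolar cycloaddition of an azide to an alkene.

Same in both members: the alkene on the left-hand side, a three-membered carbon ring with its double bond between C2 and C3 and a methyl group on C2. Beside it stands an azide, the chain N5, N9, N4, with a formal plus charge on N9 and a formal minus charge on N4. The right-hand side is one molecule each time: a five-membered ring of N5, N9, N4, C3 and C2, fused to the three-membered ring along C2-C3. Two bonds form, N5-C2 and N4-C3. C2-C3 drops to a single bond, and so does N5-N9. The formal charges on N9 and N4 are gone. The one group changed: the ethyl member has an ethyl group on N5, the vinyl member a vinyl group. On the left-hand side that group sits on an atom whose bonds change, the chain end N5. On the right-hand side it is still on that atom, N5, now a ring atom bonded to C2 and N9.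

The same structures, those optimised at B3LYP-D3(BJ)/def2-SVP, are used at both levels; reaction energies are ranked with their signs, the more negative being the lower, and not ranked at 1.0 kcal/mol or less apart; either member's reaction energy is a difference between the separate, relaxed molecules of the two sides: right-hand side less left-hand side; only the level changes; the reaction energies stay electronic and in the gas phase.

At B3LYP-D3(BJ)/def2-SVP the ethyl member shows a reaction energy of -52.4 kcal/mol, the vinyl member one of -52.9 kcal/mol; neither is named as the lower, since 0.5 kcal/mol is too close to call.

At B3LYP-D3(BJ)/def2-TZVP, -45.5 kcal/mol is computed as the reaction energy of the ethyl member, -47.0 kcal/mol as that of the vinyl member; the difference comes to 1.5 kcal/mol, and the lower value belongs to the vinyl member.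

The difference, the vinyl member's reaction energy less the ethyl member's, is itself a reaction energy: that of a formal exchange, the vinyl member's reaction run forwards and the ethyl member's run backwards.

Between B3LYP-D3(BJ)/def2-SVP and B3LYP-D3(BJ)/def2-TZVP the shifts in reaction energy are +6.9 kcal/mol for the ethyl member, +5.9 kcal/mol for the vinyl member; that takes the difference from -0.5 kcal/mol to -1.5 kcal/mol: a change of 1.0 kcal/mol.

For 490 counted pairs from 505 reactions of the class, by size, reaction energies shift by 6.8 kcal/mol in the median and differences change by 0.4 kcal/mol; eight in ten differences change by no more than 0.9 kcal/mol; ranking is possible at B3LYP-D3(BJ)/def2-SVP for 350 pairs: at B3LYP-D3(BJ)/def2-TZVP the ranking comes out the same in 299, opposite in 1, too close to call in 50; this pair is one of the pairs counted for the class.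

For a pair of the class that was not counted, take the difference as it stands at B3LYP-D3(BJ)/def2-SVP and use that value at B3LYP-D3(BJ)/def2-TZVP: eight pairs out of ten stay within 0.9 kcal/mol; the lower member stays the lower in 299 of 350 pairs that can be ranked; a difference changes by 0.4 kcal/mol in the median, a reaction energy on its own shifts by 6.8 kcal/mol: at least twice as much; what is measured is the change of level, not the error of either level.

This pair: a change of 1.0 kcal/mol in the difference, outside the 0.9 kcal/mol that covers eight pairs in ten; at B3LYP-D3(BJ)/def2-SVP no lower member can be named, while at B3LYP-D3(BJ)/def2-TZVP the vinyl member lies lower.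

How often such an estimate holds was counted on some computed cases of the class; for further cases it may hold less often.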